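Look at what sits on the reacting atoms of the two partners. In `C=C/[CH:6]=[N+:2](/C)[CH2-:1]`, C6 carries a vinyl group and one hydrogen, N2 carries a methyl group and a formal positive charge, and C1 is a methylene carbon with a formal negative charge. In `C[C:4](CC#N)=[CH2:8]`, C4 carries a methyl group and a cyanomethyl group and has no hydrogen, while C8 is a methylene end. The cyano group is therefore held away from the alkene by one methylene carbon. The drawn product is `C=C[C@H:6]1[N:2](C)[CH2:1][C@@:4](C)(CC#N)[CH2:8]1`.

As drawn, from left to right, this step is a 1,3-dipolar cycloaddition of an azomethine ylide to an alkene.

C6-C8 is a new bond between the methylene end C8 and the carbon with the vinyl group. C1-C4 is a new bond between the methylene carbon C1 and the carbon with no hydrogen. C6-N2 drops to a single bond, and C8-C4 drops to a single bond. The ring of the product holds the vinyl group on C6, the methyl group on N2, and the methyl and cyanomethyl groups on C4. The formal charges on N2 and C1 are gone in the drawing, the vinyl group keeps its double bond, and C6 and C4 each carry four different groups. The transition state of this path is endo, with the methyl group on C4 as the reference group, and its reacting atoms form a ring of five atoms.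

For what follows, unless the sentence names something else, read every energy as electronic energy at B3LYP-D3(BJ)/def2-SVP in the gas phase and every barrier as measured from the complex of the two partners, and charges are IAO charges and bond orders are Wiberg bond orders in the IAO basis. The path runs in one stage. The atoms to watch are C6 with C8, and C1 with C4. At 25% of the stretch of the path in which the bonds change, the electronic energy at B3LYP-D3(BJ)/def2-SVP in the gas phase is 5.7 kcal/mol above the complex of the two partners, with C6-C8 at 2.68 Å (bond order 0.11), C1-C4 at 2.61 Å (0.12).

Where does the transition state lie? 43% of the stretch of the path in which the bonds change lies before the transition state. How high does it stand? The calculation gives a barrier of 7.8 kcal/mol at B3LYP-D3(BJ)/def2-SVP in the gas phase, in electronic energy, above the complex of the two partners. Beside it stands a barrier of 9.1 kcal/mol at ωB97M-V/def2-TZVP//B3LYP-D3(BJ)/def2-SVP in the gas phase, in electronic energy, above the complex of the two partners. How far have the forming bonds come at the transition state? The two forming bonds have made 28% of their change in bond order at the transition state, on average: by that measure (under 40% early, over 60% late) it is early; where it lies on the way, in per cent of the stretch, is another measure.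

Read the same two pairs of atoms again, C6 with C8 and C1 with C4. At 49% of the stretch of the path in which the bonds change, the electronic energy at B3LYP-D3(BJ)/def2-SVP in the gas phase is 7.4 kcal/mol above the complex of the two partners, with C6-C8 at 2.41 Å (bond order 0.33), C1-C4 at 2.27 Å (0.37). From the point at 49% of that stretch the energy has 53.3 kcal/mol yet to fall to the minimum at the product end of the path. The step carries a -45.9 kcal/mol reaction energy at B3LYP-D3(BJ)/def2-SVP in the gas phase, in electronic energy, between the minima at the two ends of the path. For steps of this kind the more reliable ωB97M-V/def2-TZVP puts the reaction energy about 9 kcal/mol lower than B3LYP-D3(BJ)/def2-SVP does, which would make it about -55 kcal/mol for this step.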